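Start with the bonds in the step `C#C[C:2](=O)[NH:6][CH2:7][C:3]#C>>[NH:6]=[CH2:7].C#C[C:2](=O)[C:3]#C`: C2-C3 has to form, while C7-C3 and N6-C2 have to break. C7-N6 rises to a double bond. The starting amide carries an ethynyl group on each side: one on the carbonyl carbon C2, the other on the methylene carbon C7. Reading the drawing, the ethynyl group on C7 ends up on C2, and N6 leaves with C7 as the small imine. One molecule goes in and two come out, the imine and a ketone with two ethynyl groups. The hydrogen on N6 stays where it is, and so do the two on C7, so no hydrogen has to move anywhere.

The saddle point and the minima on both sides were optimised at B3LYP-D3(BJ)/def2-SVP, and at that saddle point the reacting atoms C2, N6, C7 and C3 form a ring of four atoms. Every other level in this account is a single point on those geometries.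

Three things are open. How high is the barrier to this ring? What does it cost to reach the two products? And how far does each number differ from one level to the next?

Unless something else is named, an energy here is an electronic energy at B3LYP-D3(BJ)/def2-SVP in the gas phase, and a barrier is counted from the minimum at the reactant end of the path. For this step, the calculation gives a barrier in electronic energy above the minimum at the reactant end of the path at B3LYP-D3(BJ)/def2-SVP in the gas phase that comes to 91.7 kcal/mol. Between the amide and the two products stands a reaction energy of 37.5 kcal/mol in electronic energy between the minima at the two ends of the path at B3LYP-D3(BJ)/def2-SVP in the gas phase.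

Now the single points, one level after another. The first keeps the basis set of the optimisation and carries no dispersion term. The step here shows a barrier in electronic energy above the minimum at the reactant end of the path at B3LYP/def2-SVP//B3LYP-D3(BJ)/def2-SVP in the gas phase that comes to 93.9 kcal/mol. For the overall change, this single point has a reaction energy of 37.1 kcal/mol in electronic energy between the minima at the two ends of the path at B3LYP/def2-SVP//B3LYP-D3(BJ)/def2-SVP in the gas phase. What does the dispersion term do to the climb? At B3LYP-D3(BJ)/def2-SVP, in electronic energy, the D3(BJ) dispersion term lowers the barrier, counted from the minimum at the reactant end of the path, by 2.1 kcal/mol.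

The next two levels differ from the optimisation in both functional and basis set, and they share one basis set with each other. The first of the two has a barrier in electronic energy above the minimum at the reactant end of the path at M06-2X/def2-TZVP//B3LYP-D3(BJ)/def2-SVP in the gas phase that comes to 93.9 kcal/mol. The change from amide to products comes out as a reaction energy of 37.9 kcal/mol in electronic energy between the minima at the two ends of the path at M06-2X/def2-TZVP//B3LYP-D3(BJ)/def2-SVP in the gas phase. Going from B3LYP-D3(BJ)/def2-SVP to M06-2X/def2-TZVP//B3LYP-D3(BJ)/def2-SVP, in electronic energy in the gas phase, raises the barrier, counted from the minimum at the reactant end of the path, by 2.2 kcal/mol.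

The second of the two has a barrier in electronic energy above the minimum at the reactant end of the path at ωB97M-V/def2-TZVP//B3LYP-D3(BJ)/def2-SVP in the gas phase that comes to 92.7 kcal/mol. For the products it has a reaction energy of 36.8 kcal/mol in electronic energy between the minima at the two ends of the path at ωB97M-V/def2-TZVP//B3LYP-D3(BJ)/def2-SVP in the gas phase. Going from B3LYP-D3(BJ)/def2-SVP to ωB97M-V/def2-TZVP//B3LYP-D3(BJ)/def2-SVP, in electronic energy in the gas phase, moves the barrier, counted from the minimum at the reactant end of the path, by 1.0 kcal/mol, which counts as about the same.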